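Start with the drawing: `N#CC[N:5]=[C:3]=[N:10]CC#N.C[C:9](=[O:4])[OH:6]>>C[C:9]([O:4]/[C:3]([NH:5]CC#N)=[N:10]\CC#N)=[O:6]`. As drawn, from left to right, this step is an addition of a carboxylic acid to a carbodiimide over a ring of six, giving the O-acylisourea. Partner A is `N#CC[N:5]=[C:3]=[N:10]CC#N`, which bears C3, N5 and N10, and partner B is `C[C:9](=[O:4])[OH:6]`, which bears H6, O4, O6 and C9.

C3 stands between N5 and N10, doubly bonded to each as drawn, and each of those two nitrogens carries a methylene group that ends in a cyano group. On partner B, C9 carries a methyl group, the doubly bonded O4 and the singly bonded O6, and O6 holds H6. What has to change? C3-O4 forms and N5-H6 forms, while O6-H6 breaks. As drawn, N5-C3 drops to a single bond, O4-C9 drops to a single bond, and C9-O6 rises to a double bond.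

The drawing leaves the important matters open. Does H6 leave O6 and arrive at N5 in one motion? How far has the new bond to C3 come by then? Which partner gives electrons, and what does each pay to reach the required shape?

The saddle point has to be examined directly. The optimised structure, with a single imaginary frequency of 593i cm-1, has N5-H6 at 1.39 Å and C3-O4 at 1.85 Å and O6-H6 at 1.12 Å at the transition state. Those lengths mean little without the ends of the path, which have O6-H6 measuring 0.99 Å at the reactant end of the path, N5-H6 measuring 1.02 Å at the product end of the path and C3-O4 measuring 1.38 Å.

How far has each bond really come? The bond orders are of Wiberg's kind, in the IAO basis and the charges are IAO charges, at B3LYP-D3(BJ)/def2-SVP. N5-H6 has made 34% of its change in bond order at the transition state, and O6-H6 has made 33% of its change in bond order. N5-H6 and O6-H6 are about equally far along at the transition state, and along the path N5-H6 and O6-H6 change together. The remaining new bond needs its own figure: C3-O4 has made 41% of its change in bond order at the transition state.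

Where does this place the saddle point between the two ends? On average the three forming and breaking bonds stand at 36% of their change in bond order, and the transition state is early. Is there any hidden intermediate stage to worry about? In the calculation, the path runs in one stage, with a synchronicity of 0.93 at the transition state.

Now for the direction of electron flow. Partner B has given up 0.08 e of charge at the transition state, and partner A has taken up 0.08 e of charge at the transition state. A second test comes from the frontier orbitals: the gap from the HOMO of partner A to the LUMO of partner B at B3LYP-D3(BJ)/def2-SVP, 8.2 eV, is larger than the gap from the HOMO of partner B to the LUMO of partner A at B3LYP-D3(BJ)/def2-SVP, 7.0 eV.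

Energies come next, and their convention has to be fixed. Read every energy as electronic energy at ωB97M-V/def2-TZVP on geometries from B3LYP-D3(BJ)/def2-SVP in the gas phase unless the sentence names something else, and every barrier as measured from the complex of the two partners.

What does it cost to bend each partner into shape? The electronic distortion energy of partner A at B3LYP-D3(BJ)/def2-SVP in the gas phase, 26.4 kcal/mol, is larger than that of partner B, 13.8 kcal/mol. Against that cost stands an electronic interaction energy of -38.5 kcal/mol between the two distorted partners at the transition state at B3LYP-D3(BJ)/def2-SVP in the gas phase.

How high is the barrier, then? The calculation gives a barrier of 17.0 kcal/mol above the complex of the two partners, in electronic energy at ωB97M-V/def2-TZVP//B3LYP-D3(BJ)/def2-SVP in the gas phase.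

And where does the step end? The path closes with a reaction energy between the minima at the two ends of the path, in electronic energy at ωB97M-V/def2-TZVP//B3LYP-D3(BJ)/def2-SVP in the gas phase that comes to -13.9 kcal/mol.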